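`FC(F)(F)[C:4]#[N+:1][S-:5].C/[N:8]=[CH:9]/CCC#N`

Ring first: C4, N1, S5, N8 and C9 are the five atoms of the ring that the reacting atoms form at the saddle point of `FC(F)(F)[C:4]#[N+:1][S-:5].C/[N:8]=[CH:9]/CCC#N>>C[N:8]1[S:5][N:1]=[C:4](C(F)(F)F)[C@@H:9]1CCC#N`.

Reading the structures, for later me. On the left, C4 carries the trifluoromethyl group and is joined to N1, and N1 is joined to S5. N1 bears the formal plus charge and S5 the formal minus. The other molecule has a methyl group on N8, and C9 carries a chain of two methylene units ending in a cyano group. Two bonds form: C4-C9 and S5-N8. C9-N8 drops to a single bond. C4-N1 is drawn triple on the left and double on the right. The product is a five-membered ring holding one sulfur, two nitrogens and two carbons, and the cyano group stays outside it, on the chain.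

As drawn, from left to right, this step is a 1,3-dipolar cycloaddition of a nitrile sulfide to an imine. This way round is one of two ways in which these two partners could add; calculation alone does not settle which way such partners take in an experiment.

Now the setup. The saddle point and the minima on both sides were optimised at B3LYP-D3(BJ)/def2-SVP in gas phase, and each other level in these notes is a single point on those geometries. Open questions: what does a new basis set do to the barrier? What does a new functional do? How high is the barrier at each level? And what is the reaction energy at each? Convention for what comes next: energies are given in electronic energy at B3LYP-D3(BJ)/def2-SVP in the gas phase and a barrier is counted from the separated molecules, unless something else is named.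

Shifts come first, one change of name at a time. With the basis set swapped, from B3LYP-D3(BJ)/def2-SVP to B3LYP-D3(BJ)/6-31G(d)//B3LYP-D3(BJ)/def2-SVP the barrier, counted from the separated molecules, moves by 0.0 kcal/mol: the two values count as about the same; both barriers are in electronic energy in the gas phase. Keeping that basis set, from B3LYP-D3(BJ)/def2-SVP to B3LYP/6-31G(d)//B3LYP-D3(BJ)/def2-SVP the barrier, counted from the separated molecules, rises by 8.9 kcal/mol; both barriers are in electronic energy in the gas phase. Switching the functional, from B3LYP-D3(BJ)/def2-SVP to PBE0-D3(BJ)/def2-SVP//B3LYP-D3(BJ)/def2-SVP the barrier, counted from the separated molecules, moves by 0.2 kcal/mol: the two values count as about the same; both barriers are in electronic energy in the gas phase. Switching the basis set as well, from B3LYP-D3(BJ)/def2-SVP to PBE0-D3(BJ)/def2-TZVP//B3LYP-D3(BJ)/def2-SVP the barrier, counted from the separated molecules, rises by 1.9 kcal/mol; both barriers are in electronic energy in the gas phase.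

Now the barriers themselves, in that order of levels. The computed step starts from a 6.3 kcal/mol barrier at B3LYP-D3(BJ)/def2-SVP in the gas phase, in electronic energy, above the separated molecules. Next on my list comes a 6.3 kcal/mol barrier at B3LYP-D3(BJ)/6-31G(d)//B3LYP-D3(BJ)/def2-SVP in the gas phase, in electronic energy, above the separated molecules. Then I write down a 15.2 kcal/mol barrier at B3LYP/6-31G(d)//B3LYP-D3(BJ)/def2-SVP in the gas phase, in electronic energy, above the separated molecules. The other functional contributes a 6.1 kcal/mol barrier at PBE0-D3(BJ)/def2-SVP//B3LYP-D3(BJ)/def2-SVP in the gas phase, in electronic energy, above the separated molecules. The last entry for the saddle point is an 8.2 kcal/mol barrier at PBE0-D3(BJ)/def2-TZVP//B3LYP-D3(BJ)/def2-SVP in the gas phase, in electronic energy, above the separated molecules.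

Now the two ends of the path, with the levels in the order used above. The calculation starts this list with a reaction energy of -38.6 kcal/mol at B3LYP-D3(BJ)/def2-SVP in the gas phase, in electronic energy, between the separate, relaxed molecules of the two sides. Next stands a reaction energy of -38.9 kcal/mol at B3LYP-D3(BJ)/6-31G(d)//B3LYP-D3(BJ)/def2-SVP in the gas phase, in electronic energy, between the separate, relaxed molecules of the two sides. Then comes a reaction energy of -29.0 kcal/mol at B3LYP/6-31G(d)//B3LYP-D3(BJ)/def2-SVP in the gas phase, in electronic energy, between the separate, relaxed molecules of the two sides. The other functional contributes a reaction energy of -47.0 kcal/mol at PBE0-D3(BJ)/def2-SVP//B3LYP-D3(BJ)/def2-SVP in the gas phase, in electronic energy, between the separate, relaxed molecules of the two sides. The list closes with a reaction energy of -46.4 kcal/mol at PBE0-D3(BJ)/def2-TZVP//B3LYP-D3(BJ)/def2-SVP in the gas phase, in electronic energy, between the separate, relaxed molecules of the two sides.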